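How high is the barrier for `[Cl:9][C:2][Cl:7].C[SiH:6](C)C>>C[Si:6](C)(C)[C@H:2]([Cl:9])[Cl:7]`, and what does its transition state look like?

The forecaster's first thought was that C2 should be strongly electrophilic, with an empty orbital beside its filled lone pair. The forecaster reasoned that the three methyl groups on Si6 should make Si6-H6 a good donor toward that empty orbital.

As drawn, from left to right, this step is an insertion of a singlet carbene into the Si-H bond of a hydrosilane.

Partner A is `[Cl:9][C:2][Cl:7]`, which bears C2, Cl7 and Cl9, and partner B is `C[SiH:6](C)C`, which bears H6 and Si6.

Let us read the drawing slowly before going on. On the left, C2 carries its two chlorines, Cl7 and Cl9, and Si6 carries three methyl groups and H6. On the right, C2 carries both chlorines, Si6 and the former H6, so two bonds form, C2-Si6 and C2-H6, and one breaks, Si6-H6.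

The forecaster argued that the good match of donor and acceptor should ease the climb above the complex of the two partners. It reasoned that the chlorines would damp the carbene carbon only in part. The forecaster expected the transition state to lie early. It pictured H6 as just beginning to bridge toward C2. The forecaster concluded that Si6-H6 would have stretched only mildly and that C2-Si6 would still be open, some way from its final single bond.

Now leave the drawing and go to the calculation, one question at a time: the motion at the saddle point, the height, the energy balance, the orbitals, the charges, the distances and the bond orders.

The optimised saddle point has a single imaginary frequency of 175i cm-1, and the path runs in one stage. Look at what that motion is made of. C2-Si6 makes up 26% of the stretching of the three forming and breaking bonds in the imaginary mode, C2-H6 makes up 71% of the stretching of the three forming and breaking bonds in the imaginary mode, and Si6-H6 makes up 3% of the stretching of the three forming and breaking bonds in the imaginary mode.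

You asked for the height, and that comes next. Here is the convention for every energy that you will meet: unless something else is named, an energy here is an electronic energy at ωB97M-V/def2-TZVP on geometries from B3LYP-D3(BJ)/def2-SVP in the gas phase, and a barrier is counted from the complex of the two partners. In the calculation, with the saddle point and the minima on both sides kept as optimised at B3LYP-D3(BJ)/def2-SVP, the barrier in electronic energy above the complex of the two partners in the gas phase comes to 2.9 kcal/mol at B3LYP-D3(BJ)/def2-SVP, 2.8 kcal/mol at B3LYP-D3(BJ)/def2-TZVP, 3.5 kcal/mol at M06-2X/def2-TZVP, 5.0 kcal/mol at ωB97X-D/def2-TZVP and 4.4 kcal/mol at ωB97M-V/def2-TZVP. The blind forecast of 5.0 kcal/mol for the barrier in electronic energy above the complex of the two partners at ωB97M-V/def2-TZVP//B3LYP-D3(BJ)/def2-SVP in the gas phase came out 0.6 kcal/mol too high, which counts as a hit.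

Across the whole step, the calculation reports a reaction energy of -79.9 kcal/mol in electronic energy between the minima at the two ends of the path at ωB97M-V/def2-TZVP//B3LYP-D3(BJ)/def2-SVP in the gas phase.

Then comes the question of what the climb is made of: the price of deforming the partners and the attraction between them. On the price, the electronic distortion energy of partner A at B3LYP-D3(BJ)/def2-SVP in the gas phase, 0.9 kcal/mol, and that of partner B, 1.7 kcal/mol, are about the same. Against it stands an electronic interaction energy of -4.0 kcal/mol between the two distorted partners at the transition state at B3LYP-D3(BJ)/def2-SVP in the gas phase.

Let us look at the frontier orbitals as well. Partner A has the HOMO of partner A at -7.1 eV at B3LYP-D3(BJ)/def2-SVP and the LUMO of partner A at -3.4 eV at B3LYP-D3(BJ)/def2-SVP. Partner B has the HOMO of partner B at -8.3 eV at B3LYP-D3(BJ)/def2-SVP and the LUMO of partner B at 1.3 eV at B3LYP-D3(BJ)/def2-SVP. Between the two, the gap from the HOMO of partner A to the LUMO of partner B at B3LYP-D3(BJ)/def2-SVP, 8.4 eV, is larger than the gap from the HOMO of partner B to the LUMO of partner A at B3LYP-D3(BJ)/def2-SVP, 4.9 eV.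

Charges and bond orders need one convention of their own: charges are IAO charges and bond orders are Wiberg bond orders in the IAO basis, at B3LYP-D3(BJ)/def2-SVP. Between the partners, partner A has taken up 0.26 e of charge at the transition state, and partner B has given up 0.26 e of charge at the transition state. Atom by atom, the carbene carbon shows a charge of -0.20 e on C2 at the reactant end of the path beside a charge of -0.26 e on C2 at the transition state. For silicon, the values are a charge of 0.97 e on Si6 at the reactant end of the path and a charge of 1.07 e on Si6 at the transition state. The migrating hydrogen has a charge of -0.17 e on H6 at the reactant end of the path and a charge of -0.07 e on H6 at the transition state.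

Now the distances, one bond at a time. Take C2-Si6, which ends up at a C2-Si6 distance of 1.92 Å at the product end of the path. The optimised saddle point has a C2-Si6 distance of 2.58 Å at the transition state. The forecast of 2.55 Å for C2-Si6 came out 0.03 Å too short, which counts as a hit.

The breaking bond opens with an Si6-H6 distance of 1.50 Å at the reactant end of the path. At the saddle point, the structure has an Si6-H6 distance of 1.54 Å at the transition state. The forecast of 1.58 Å for Si6-H6 came out 0.04 Å too long, which counts as a hit.

The new bond to hydrogen shows a C2-H6 distance of 1.67 Å and a C2-H6 distance of 1.10 Å at the product end of the path.

Last come the bond orders. The saddle point has a bond order of 0.20 for C2-Si6 at the transition state and a bond order of 0.32 for C2-H6. The saddle point also has a bond order of 0.62 for Si6-H6. The two carbon-chlorine bonds stand at a bond order of 1.15 for Cl9-C2 and a bond order of 1.15 for C2-Cl7.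

How far has each bond come on its way? C2-Si6 has covered 22% of the way to its product bond order. C2-H6 has covered 33% of the way to its product bond order, and Si6-H6 has covered 31% of the way to its product bond order. The three forming and breaking bonds have made 29% of their change in bond order on average, with a synchronicity of 0.89 at the transition state. The blind forecast that the transition state would be early holds: the saddle point is early.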